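`Cl[C:9]#[N+:3][O-:8].COC[C:5](C)=[S:1]>>COC[C@@:5]1(C)[O:8][N:3]=[C:9](Cl)[S:1]1`

`Cl[C:9]#[N+:3][O-:8].C[C:5](C)=[S:1]>>C[C:5]1(C)[O:8][N:3]=[C:9](Cl)[S:1]1`

One class holds both reactions shown: taken from left to right as drawn, either one is a 1,3-dipolar cycloaddition of a nitrile oxide to a thiocarbonyl group.

Both reactions share one left-hand partner, the chlorinated nitrile oxide, whose C9 bears the chlorine and is joined to N3 by a triple bond, with a positive formal charge on N3 and a negative one on O8. The other left-hand partner in each case holds a double bond between C5 and S1. Each right-hand side is one neutral five-membered ring, made up of C5, O8, N3, C9 and S1. Two bonds are new in that ring: C9-S1 and O8-C5. S1-C5 drops to a single bond, C9-N3 is drawn there as a double bond, and no link between atoms is gone. The formal charges on N3 and O8 are absent from the right-hand side. The changed group is the methoxymethyl group of the methoxymethyl member, which stands in the place of a methyl group in the methyl member. On each side it stands directly on C5, an atom whose bonds change. Its methylene carbon is bonded to C5, and that carbon separates the ether oxygen from C5. On the right-hand side the group is a substituent outside the ring, on the ring atom between O8 and S1. There, C5 of the methoxymethyl member is drawn as a stereocentre, whereas C5 of the methyl member bears two identical methyl groups.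

Only the medium changes; the reaction energies stay electronic and at B3LYP-D3(BJ)/def2-SVP; for both members the reaction energy is taken between the separate, relaxed molecules of the two sides, right-hand side less left-hand side; a difference of 1.0 kcal/mol or less is too close to call; above that, the lower reaction energy is the more negative or less positive one; the same structures, those optimised in the gas phase, are used in both media. For the reaction energy in the gas phase the calculation returns -50.2 kcal/mol for the methoxymethyl member and -49.1 kcal/mol for the methyl member; the difference comes to 1.1 kcal/mol, and the lower value belongs to the methoxymethyl member. In a conductor-like polarizable continuum model of toluene the methoxymethyl member shows a reaction energy of -49.0 kcal/mol, the methyl member one of -48.0 kcal/mol, 1.0 kcal/mol from each other: no lower member is named. The methyl member's reaction energy less the methoxymethyl member's equals the energy of an exchange on paper, in which the methyl member's reaction runs forwards and the methoxymethyl member's backwards. The shifts from the gas phase to the conductor-like model of toluene are +1.2 kcal/mol (the methoxymethyl member) and +1.1 kcal/mol (the methyl member); that takes the difference from +1.1 kcal/mol to +1.0 kcal/mol: a change of 0.1 kcal/mol. From 59 reactions of this class 83 pairs were formed and counted: by size, reaction energies shift by 1.0 kcal/mol in the median and differences change by 0.1 kcal/mol; eight in ten differences change by no more than 0.5 kcal/mol; a lower member is named in the gas phase in 55 pairs; in the conductor-like model of toluene that member stays lower in 53, gives way in none, and the call is too close in 2; this pair was itself counted. For one more pair from the class, the difference in the conductor-like model of toluene can be put equal to the one in the gas phase, a rule that is off by 0.5 kcal/mol or less eight times out of ten; the ranking is kept in 53 of 55 ranked pairs; single reaction energies are shifted at least twice as much, 1.0 kcal/mol against 0.1 kcal/mol in the median; the 0.5 kcal/mol reflects how the differences scatter, not how accurate the continuum model is. This pair's own difference changes by 0.1 kcal/mol between the two settings, within the rule's 0.5 kcal/mol; the methoxymethyl member lies lower in the gas phase, while in the conductor-like model of toluene no lower member can be named.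

How often such an estimate holds was counted on some computed cases of the class; for further cases it may hold less often.

With the geometries unchanged, a better level, ωB97M-V/def2-TZVP, gives gas-phase reaction energies of -57.7 kcal/mol for the methoxymethyl member and -57.1 kcal/mol for the methyl member.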